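`C[C:5]1=[CH:4][C@H:2](c2ccccc2)[S:7](=O)(=O)[CH2:3]1>>C[C:5](/[CH:4]=[CH:2]\c1ccccc1)=[CH2:3].O=[S:7]=O`

`O=C(C(F)(F)F)[C:5]1=[CH:4][C@H:2](c2ccccc2)[S:7](=O)(=O)[CH2:3]1>>O=C(C(F)(F)F)[C:5](/[CH:4]=[CH:2]\c1ccccc1)=[CH2:3].O=[S:7]=O`

The two reactions shown share their class: either one, taken from left to right as drawn, is a cheletropic loss of sulfur dioxide from a 3-sulfolene to a diene.

The single change between the two structures is the group on C5: a methyl group in the methyl member, and in the trifluoroacetyl member a trifluoroacetyl group, bonded through its carbonyl carbon. On the left-hand side of each reaction stands a single molecule, a five-membered ring with one sulfur atom and four carbon atoms. In this ring S7, which bears two oxygen atoms, is bonded to C2 and to C3; C2 carries a phenyl group and is bonded to C4, C4 is joined to C5 by a double bond, and C5 is bonded to C3. The right-hand side holds two molecules: sulfur dioxide, made up of S7 and its two oxygen atoms, and an open-chain diene with the carbon chain C3, C5, C4, C2. In both members C2-S7 breaks and C3-S7 breaks. C2-C4 rises to a double bond, C5-C3 rises to a double bond, and C4-C5 drops to a single bond. The changed group stands on C5 on both sides, as a substituent of the ring on the left and of an inner carbon of the diene on the right. C5 is itself an atom whose bonds change, in C4-C5 and C5-C3. The group is therefore on such an atom, next to C3, one end of a breaking bond, while C4 stands between C5 and C2.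

Gas phase and electronic energy are common to the four reaction energies; the same structures, those optimised at B3LYP-D3(BJ)/def2-SVP, are used at both levels; reaction energies are ranked with their signs, the more negative being the lower, and not ranked at 1.0 kcal/mol or less apart; both reaction energies are defined alike: the difference between the separate, relaxed molecules of the two sides, with the left-hand side subtracted.

The methyl member has a reaction energy of 12.1 kcal/mol at B3LYP-D3(BJ)/def2-SVP, the trifluoroacetyl member one of 11.5 kcal/mol, 0.6 kcal/mol from each other: no lower member is named.

The methyl member's reaction energy at ωB97M-V/def2-TZVP amounts to 20.7 kcal/mol, the trifluoroacetyl member's to 19.0 kcal/mol; the trifluoroacetyl member's reaction energy is the lower of the two, by 1.7 kcal/mol.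

The difference, the trifluoroacetyl member's reaction energy less the methyl member's, is itself a reaction energy: that of a formal exchange, the trifluoroacetyl member's reaction run forwards and the methyl member's run backwards.

On going from B3LYP-D3(BJ)/def2-SVP to ωB97M-V/def2-TZVP the reaction energy of the methyl member shifts by +8.6 kcal/mol, the one of the trifluoroacetyl member by +7.5 kcal/mol; the difference between the two changes by 1.1 kcal/mol, from -0.6 kcal/mol to -1.7 kcal/mol.

From 293 reactions of this class 397 pairs were formed and counted: the median sizes are 9.1 kcal/mol for the shift of a reaction energy and 0.7 kcal/mol for the change of a difference; in eight pairs out of ten the change stays at 1.5 kcal/mol or less; a lower member can be named at B3LYP-D3(BJ)/def2-SVP in 300 pairs: at ωB97M-V/def2-TZVP the same member is lower in 269, the other in none, and the call is too close in 31; this pair was itself counted.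

On a further pair from this class, take the difference as it stands at B3LYP-D3(BJ)/def2-SVP and use that value at ωB97M-V/def2-TZVP: eight pairs out of ten stay within 1.5 kcal/mol; of the 300 ranked pairs the ranking survives in 269; one reaction energy alone shifts by 9.1 kcal/mol in the median, at least double the 0.7 kcal/mol of a difference; the counts compare one setting with the other and give no verdict on either level.

For this pair the rule is off by 1.1 kcal/mol, a miss within the 1.5 kcal/mol that covers eight pairs in ten; at B3LYP-D3(BJ)/def2-SVP no lower member can be named, while at ωB97M-V/def2-TZVP the trifluoroacetyl member lies lower.

How often such an estimate holds was counted on some computed cases of the class; for further cases it may hold less often.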